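`CC(=O)[C:2](C)=[N+:1]=[N-:7].Br[C:5]#[CH:4]>>CC(=O)[C@@:2]1(C)[N:1]=[N:7][C:5](Br)=[CH:4]1`

`COC(=O)[C:2](C)=[N+:1]=[N-:7].Br[C:5]#[CH:4]>>COC(=O)[C@:2]1(C)[N:1]=[N:7][C:5](Br)=[CH:4]1`

The two reactions shown share their class: either one, taken from left to right as drawn, is a 1,3-dipolar cycloaddition of a diazo compound to an alkyne.

One swap between the two: the acetyl member has an acetyl group on C2, the methoxycarbonyl member a methoxycarbonyl group there, which puts a methoxy group in place of a methyl group on the carbonyl carbon. Left-hand side of each: the diazo compound and bromoacetylene. In the diazo compound, C2 carries a methyl group and the swapped group and is double-bonded to N1; N1 is double-bonded to N7, with the positive formal charge on N1 and the negative one on N7. In bromoacetylene, C4 and C5 share a triple bond, with bromine on C5 and hydrogen on C4. Right-hand side of each: one molecule, a five-membered ring running C2, N1, N7, C5, C4 and back to C2. The bond changes are the same for both members. New bonds: C2-C4 and N7-C5. C2-N1 drops to a single bond, C4-C5 to a double bond, and both formal charges are gone. No atom leaves. The swapped group sits directly on C2, an atom whose bonds change, on both sides of each reaction, attached through its carbonyl carbon.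

The level B3LYP-D3(BJ)/def2-SVP and electronic energy are common to the four reaction energies; lower means more negative or less positive, and a lower member is named only where the two differ by more than 1.0 kcal/mol; the same structures, those optimised in the gas phase, are used in both media; a reaction energy is, for both members, the difference between the separate, relaxed molecules of the two sides, left-hand side subtracted from right-hand side.

The acetyl member's reaction energy in the gas phase amounts to -49.9 kcal/mol, the methoxycarbonyl member's to -49.5 kcal/mol: a difference of 0.4 kcal/mol, too close to call.

The reaction energies in a conductor-like polarizable continuum model of acetonitrile are -49.5 kcal/mol (the acetyl member) and -50.6 kcal/mol (the methoxycarbonyl member); the methoxycarbonyl member's reaction energy is the lower of the two, by 1.1 kcal/mol.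

Run the methoxycarbonyl member's reaction forwards and the acetyl member's backwards, on paper: the energy of that exchange is the methoxycarbonyl member's reaction energy less the acetyl member's.

On going from the gas phase to the conductor-like model of acetonitrile the reaction energy of the acetyl member shifts by +0.4 kcal/mol, the one of the methoxycarbonyl member by -1.1 kcal/mol; the difference was +0.4 kcal/mol and becomes -1.1 kcal/mol: a change of 1.5 kcal/mol.

In this class, where 329 pairs of 315 reactions are counted, the median shift of a reaction energy is 1.0 kcal/mol in size, the median change of a difference 0.6 kcal/mol; eight in ten differences change by 1.6 kcal/mol or less; 261 pairs can be ranked in the gas phase, and in the conductor-like model of acetonitrile the ranking is unchanged in 227, reversed in none and lost, as too close, in 34; this pair was itself counted.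

On a further pair from this class, the difference in the gas phase serves as the estimate in the conductor-like model of acetonitrile, to within 1.6 kcal/mol eight times out of ten; in 227 of the 261 ranked pairs the lower member stays the same; for a single reaction energy the median shift is 1.0 kcal/mol, above the difference's 0.6 kcal/mol yet under two times that; agreement between the two settings is counted; the accuracy of the continuum model is a separate matter.

The rule, applied to this pair, misses by 1.5 kcal/mol, within the 1.6 kcal/mol allowed; and a ranking is possible in the conductor-like model of acetonitrile (the methoxycarbonyl member lower) but not in the gas phase.

How often such an estimate holds was counted on some computed cases of the class; for further cases it may hold less often.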